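In `[H]/N=[C:2](\[N:1]=[CH2:3])[C:7](=C)C>>C=[CH:7]C.N=[C:2]=[N+:1]=[CH-:3]`, C7-H3 has to be made, C3-H3 has to be broken, and C2-C7 has to be broken as well. Steps of two public data sets, computed anew, with the same pattern of forming, breaking and order-changing bonds between the same elements make up its class. The reactant, `[H]/N=[C:2](\[N:1]=[CH2:3])[C:7](=C)C`, is one open-chain molecule with five carbons, two nitrogens and no ring. One of its branching atoms is C2, which bears three groups: an imine nitrogen joined by a double bond and carrying one hydrogen, N1 joined by a single bond, and C7 joined by a single bond. N1 is doubly bonded to C3, and C3 ends the chain as a methylene carbon with two hydrogens, one of them H3. C7 is an alkene carbon with no hydrogen of its own as drawn; besides C2, it bears a methyl group and a double bond to a terminal methylene. The atoms between C3 and C7 along the chain are N1 and C2. In the step, H3 passes from C3 to C7, and the one molecule comes apart into two. C2-N1, a single bond as drawn in the reactant, rises to a double bond. The two products are `C=[CH:7]C`, propene, in which C7 now bears the former H3 beside its methyl group and its methylene, and `[CH-:3]=[N+:1]=[C:2]=N`, an unbranched chain in which C2 stands doubly bonded to both nitrogens, N1 carries a formal positive charge, and C3, left with one hydrogen, carries a formal negative charge. Electronic energies in the gas phase, barriers from the minimum at the reactant end of the path; both levels on geometries from B3LYP-D3(BJ)/def2-SVP. From M06-2X/def2-TZVP to ωB97M-V/def2-TZVP this step's barrier goes from 85.9 kcal/mol to 87.0 kcal/mol: by +1.1 kcal/mol. In its class, 48 steps computed alike, the same change comes to +0.3 kcal/mol in the median and to between -0.4 kcal/mol and +1.1 kcal/mol in eight of ten: this step lies at the upper edge of that span. The class's median move, +0.3 kcal/mol, is small: what counts on a next step of this class computed alike is the allowance: the barrier at M06-2X/def2-TZVP with the median added came within 0.8 kcal/mol of the barrier at ωB97M-V/def2-TZVP in eight of ten or more of these steps. For this step the sum is 86.2 kcal/mol and the barrier at ωB97M-V/def2-TZVP 87.0 kcal/mol: 0.8 kcal/mol apart, within the allowance; without the median added the miss is 1.1 kcal/mol; this step is itself among the 48 steps counted.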